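`CC/[CH:3]=[N+:4](/C)[O-:9].C[C:1]#[C:5]C=O`

Two bonds have to be made here, C3-C1 and O9-C5, and we write the reaction as drawn on the board so that we can read them off: `CC/[CH:3]=[N+:4](/C)[O-:9].C[C:1]#[C:5]C=O>>CC[C@@H:3]1[N:4](C)[O:9][C:5](C=O)=[C:1]1C`. Nothing has to break outright. C3-N4 drops to a single bond, and C1-C5 is drawn triple on the left and double on the right.

Let us go over the atoms one at a time. On the left, C3 carries the ethyl group and one hydrogen and is double-bonded to N4. N4 carries a methyl group and a formal positive charge, and O9, joined to N4, carries a formal negative charge. In the other molecule, C1 carries a methyl group and C5 the aldehyde group. On the right, C3, N4, O9, C5 and C1 stand in a ring of five atoms, with no formal charge left anywhere. C3 keeps its ethyl group, N4 its methyl group, C5 its aldehyde group and C1 its methyl group. As drawn, from left to right, this step is a 1,3-dipolar cycloaddition of a nitrone to an alkyne.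

Now we want numbers for the journey from left to right. What follows is electronic energy at B3LYP-D3(BJ)/def2-SVP in the gas phase, with each barrier counted from the complex of the two partners, wherever nothing else is named. Alongside that, by bond order is meant the Wiberg bond order in the IAO basis.

We fix our eyes on two pairs of atoms, C3 with C1 and O9 with C5. 2% of the way along the stretch of the path in which the bonds change, the electronic energy at B3LYP-D3(BJ)/def2-SVP in the gas phase lies 8.3 kcal/mol above the complex of the two partners; C3-C1 measures 2.58 Å (bond order 0.07), O9-C5 measures 2.59 Å (0.05).

Where does the transition state lie? The transition state is reached at 35% of the stretch of the path in which the bonds change. The calculation gives that saddle point a barrier of 16.7 kcal/mol at B3LYP-D3(BJ)/def2-SVP in the gas phase, in electronic energy, above the complex of the two partners. Right beside it we write a barrier of 20.1 kcal/mol at ωB97M-V/def2-TZVP//B3LYP-D3(BJ)/def2-SVP in the gas phase, in electronic energy, above the complex of the two partners.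

How far have the two forming bonds come at that point? The two forming bonds have made 32% of their change in bond order at the transition state, on average: by that measure (under 40% early, over 60% late) it is early; where it lies on the way, in per cent of the stretch, is another measure.

Do C3-C1 and O9-C5 change together or one after the other? Along the path O9-C5 lags behind C3-C1. And where does each of them reach the middle of its change? C3-C1 reaches half of its change at 39% of the stretch of the path in which the bonds change, and O9-C5 reaches half of its change at 65% of that stretch. The path has a single stage.

We look at C3-C1 and O9-C5 once more. 76% of the way along the stretch of the path in which the bonds change, the electronic energy at B3LYP-D3(BJ)/def2-SVP in the gas phase lies 1.0 kcal/mol below the complex of the two partners; C3-C1 measures 1.58 Å (bond order 0.89), O9-C5 measures 1.81 Å (0.67). At 76% of that stretch the path is not yet at its end: the energy there lies 37.1 kcal/mol above the minimum at the product end of the path. The calculation assigns the step a -38.1 kcal/mol reaction energy at B3LYP-D3(BJ)/def2-SVP in the gas phase, in electronic energy, between the minima at the two ends of the path.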